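Let us start with what is drawn on the board. The first molecule, `C/[N+:3]([CH2-:4])=[CH:5]\c1ccccc1`, has a nitrogen N3 that carries a formal positive charge and a methyl group. On one side of N3 sits the methylene end C4 with a formal negative charge, on the other side C5, which bears a hydrogen and a phenyl group. The second molecule, `FC(F)(F)[C:6]#[CH:2]`, is an alkyne in which C6 bears the trifluoromethyl group and C2 only a hydrogen. In the product `C[N:3]1[CH2:4][C:6](C(F)(F)F)=[CH:2][C@H:5]1c1ccccc1` a ring is closed. C5-C2 forms and C4-C6 forms, C2-C6 drops to a double bond, and N3-C5 drops to a single bond. At the transition state the reacting atoms make a ring of five atoms.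

What would one expect without any number? The forecaster reasoned that such a dipole is high in energy with closely spaced frontier orbitals. It reasoned that the trifluoromethyl group should make the alkyne a willing partner. Bending the linear alkyne was expected to cost something, but the forecaster thought that the trifluoromethyl group would offset much of this. For the reaction energy, the forecaster argued that two strong sigma bonds should be bought at the price of one pi bond of the alkyne and a weak pi bond of the dipole. It reasoned that the quenched charge separation should add to the release.

Now we need an energy, and a convention with it: the level is ωB97M-V/def2-TZVP//B3LYP-D3(BJ)/def2-SVP in the gas phase and the energies are given in electronic energy, unless something else is named; a barrier is counted from the separated molecules. For this saddle point the calculation gives a barrier in electronic energy above the separated molecules at ωB97M-V/def2-TZVP//B3LYP-D3(BJ)/def2-SVP in the gas phase that comes to -7.3 kcal/mol. On the height of the barrier, the blind forecast of 10.0 kcal/mol for the barrier in electronic energy above the separated molecules at ωB97M-V/def2-TZVP//B3LYP-D3(BJ)/def2-SVP in the gas phase lies 17.3 kcal/mol over the calculated value. The product side comes with a -97.1 kcal/mol reaction energy in electronic energy between the separate, relaxed molecules of the two sides at ωB97M-V/def2-TZVP//B3LYP-D3(BJ)/def2-SVP in the gas phase. The blind forecast of -63.0 kcal/mol for the reaction energy in electronic energy between the separate, relaxed molecules of the two sides at ωB97M-V/def2-TZVP//B3LYP-D3(BJ)/def2-SVP in the gas phase lies 34.1 kcal/mol over the calculated value.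

We now walk through the kinds of energy. Zero-point energy is the vibrational energy that a molecule keeps even in its lowest vibrational state. With it included we have a barrier in electronic energy with zero-point energy above the separated molecules at ωB97M-V/def2-TZVP//B3LYP-D3(BJ)/def2-SVP in the gas phase that comes to -6.3 kcal/mol. The enthalpy step comes next, and going from electronic energy to enthalpy at B3LYP-D3(BJ)/def2-SVP in the gas phase moves the barrier, counted from the separated molecules, by 0.8 kcal/mol, which counts as about the same. For the free energy, going from electronic energy to free energy (harmonic, 1 atm) at B3LYP-D3(BJ)/def2-SVP in the gas phase raises the barrier, counted from the separated molecules, by 12.4 kcal/mol, which leaves us with a barrier in free energy (harmonic, 1 atm) above the separated molecules at ωB97M-V/def2-TZVP//B3LYP-D3(BJ)/def2-SVP in the gas phase that comes to 5.1 kcal/mol. Treating the low modes differently, we find a barrier in free energy (low modes after Grimme, 1 atm) above the separated molecules at ωB97M-V/def2-TZVP//B3LYP-D3(BJ)/def2-SVP in the gas phase that comes to 6.4 kcal/mol. Changing the standard state, we write down a barrier in free energy (harmonic, 1 M) above the separated molecules at ωB97M-V/def2-TZVP//B3LYP-D3(BJ)/def2-SVP in the gas phase that comes to 3.2 kcal/mol.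

Last, we keep the geometries and change the level: the barrier in electronic energy above the separated molecules in the gas phase, always with the saddle point and the minima on both sides as optimised at B3LYP-D3(BJ)/def2-SVP, comes to -9.1 kcal/mol at B3LYP-D3(BJ)/def2-SVP, -6.5 kcal/mol at B3LYP-D3(BJ)/def2-TZVP, -9.5 kcal/mol at PBE0-D3(BJ)/def2-SVP, -8.2 kcal/mol at ωB97X-D/def2-SVP and -7.3 kcal/mol at ωB97M-V/def2-TZVP. With the basis set changed, set against B3LYP-D3(BJ)/def2-SVP, B3LYP-D3(BJ)/def2-TZVP//B3LYP-D3(BJ)/def2-SVP raises the barrier, counted from the separated molecules, by 2.7 kcal/mol, both in electronic energy in the gas phase.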